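In `C/[C:9](C(=O)C(F)(F)F)=[S+:8]\[O-:4].C[C:5]#[C:6]CC#N>>C[C@:9]1(C(=O)C(F)(F)F)[S:8][O:4][C:6](CC#N)=[C:5]1C`, the bonds to be made are C9-C5 and O4-C6. The drawing shows no bond cut outright. C9-S8 drops to a single bond, and the triple bond C5-C6 ends as a double bond. The step drawn here, read from left to right, is a 1,3-dipolar cycloaddition of a sulfine (a thiocarbonyl oxide) to an alkyne. This sulfine has two forms, and this step starts from the one with the larger group on carbon across from the oxygen; its barrier and reaction energy count from that form alone. To keep the two molecules apart by name: partner A is `C/[C:9](=[S+:8]\[O-:4])C(=O)C(F)(F)F`, which bears O4, S8 and C9, and partner B is `C[C:5]#[C:6]CC#N`, which bears C5 and C6.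

Now the groups at the reacting atoms. C9 carries a methyl group and a carbonyl group that ends in a trifluoromethyl group, and it is double-bonded to S8, which holds O4. On the alkyne, C5 carries a methyl group, and C6 carries a methylene with a cyano group on it. The new ring has five atoms: C9, S8, O4, C6 and C5.

That leaves plenty open. Do the two new bonds grow in one sweep, or does the path stop at an intermediate on the way? How far apart are the reacting atoms at the top of the climb? Which partner gives electrons to which? What does the whole thing cost?

The path has a single stage. The optimised structure has lengths of 2.23 Å for C9-C5 and 2.10 Å for O4-C6 at the transition state. The finished ring has C9-C5 at 1.52 Å at the product end of the path and O4-C6 at 1.37 Å.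

How far has each bond come in terms of shared electrons? The bond orders are of Wiberg's kind, in the IAO basis and the charges are IAO charges, at B3LYP-D3(BJ)/def2-SVP. The bond order of C9-C5 at the transition state, 0.33, and that of O4-C6, 0.31, are about the same. The bonds already present in the starting molecules carry a bond order of 1.23 for C9-S8 at the transition state and a bond order of 2.38 for C5-C6. On average the two forming bonds stand at 32% of their change in bond order, and the saddle point is early.

Which filled orbital lies closest to which empty one across the two partners? The gap from the HOMO of partner B to the LUMO of partner A at B3LYP-D3(BJ)/def2-SVP, 3.7 eV, is smaller than the gap from the HOMO of partner A to the LUMO of partner B at B3LYP-D3(BJ)/def2-SVP, 8.0 eV. Does charge shift as the partners meet? Partner A starts with a charge of -0.73 e on O4 at the reactant end of the path and comes to a charge of -0.67 e on O4 at the transition state. Partner B starts with a charge of -0.07 e on C6 at the reactant end of the path and comes to a charge of 0.03 e on C6 at the transition state.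

How high is the climb? Unless something else is named, an energy here is an electronic energy at ωB97X-D/def2-TZVP on geometries from B3LYP-D3(BJ)/def2-SVP in the gas phase and a barrier is counted from the separated molecules. For this step the calculation gives a 27.9 kcal/mol barrier at ωB97X-D/def2-TZVP//B3LYP-D3(BJ)/def2-SVP in the gas phase, in electronic energy, above the separated molecules.

What does it cost to bend each partner into shape? The electronic distortion energy of partner B at B3LYP-D3(BJ)/def2-SVP in the gas phase, 12.8 kcal/mol, is smaller than that of partner A, 16.8 kcal/mol. And what does the contact between the bent partners pay back? The 16.8 kcal/mol of electronic energy to distort partner A, the 12.8 kcal/mol of electronic energy to distort partner B and the electronic interaction energy of -15.5 kcal/mol between them add up to the barrier of 14.1 kcal/mol in electronic energy above the separated molecules at B3LYP-D3(BJ)/def2-SVP in the gas phase.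

Where does the step end? The closed ring comes with a -46.6 kcal/mol reaction energy at ωB97X-D/def2-TZVP//B3LYP-D3(BJ)/def2-SVP in the gas phase, in electronic energy, between the separate, relaxed molecules of the two sides.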